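Question: reading the structures alone, what does this reaction do at its labelled atoms?

In `N#C[C:8]1=[C:2](C#N)[C@@:6]2(c3ccccn3)[CH:3]=[CH:4][C@@H:5]1[CH2:10][CH2:9]2>>N#C[c:8]1[c:2](C#N)[c:6](-c2ccccn2)[cH:3][cH:4][cH:5]1.[CH2:10]=[CH2:9]`, a cyano group stands on C8 and a second one on C2, and C2 is bonded to the bridgehead C6, which bears a pyridyl group joined through the ring carbon next to the pyridine nitrogen. The step drawn here, read from left to right, is a retro-Diels-Alder loss of an alkene from a bicyclooctadiene to an arene.

The reactant has two bridgeheads, C6 and C5. C5 carries one hydrogen and is bonded to C8. Three two-carbon bridges join the bridgeheads. One is the double bond C2-C8 with its two cyano groups. One is the double bond C4-C3, with one hydrogen on each carbon. The third is the saturated bridge C10-C9, made of two methylene groups, with C9 attached to C6 and C10 attached to C5. Both bridgeheads are stereocentres in the reactant, and the product has no stereocentre.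

No bond of the pyridine ring or of either cyano group is on the list of changes. Two bonds break: C6-C9 at the pyridyl-bearing bridgehead and C5-C10 at the bridgehead with the hydrogen. C10-C9 rises to a double bond, and these two carbons make up the small product, ethene. C6-C2, C6-C3, C8-C5 and C5-C4, all single bonds in the reactant, gain double-bond character. C2-C8 and C4-C3 are double bonds in the reactant and ring bonds of the arene in the product. New in the larger product is the six-carbon arene ring, which carries two neighbouring cyano groups with the pyridyl group next to them.

In this class one molecule passes through the saddle point; level, geometries and harmonic frequencies: B3LYP-D3(BJ)/def2-SVP, gas phase; both barriers count from the reactant at its lowest located minimum. The energy that vibrations keep at absolute zero, the zero-point energy, differs between starting point and saddle point: that difference is added. 27.6 kcal/mol in electronic energy, 25.1 kcal/mol with zero-point energy: a correction of -2.5 kcal/mol. In the 113 reactions counted for this class the median correction is -2.7 kcal/mol, four in five from -3.0 kcal/mol to -2.5 kcal/mol. What to try on a further reaction of the class: take off 2.7 kcal/mol, allow a margin of 0.3 kcal/mol; at least four cases in five stayed inside that. For this reaction the median correction gives 24.9 kcal/mol, the computed barrier 25.1 kcal/mol: a gap of 0.2 kcal/mol, inside the margin.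

How often such an estimate holds was counted on some computed cases of the class; for further cases it may hold less often.

With the geometries unchanged, a better level, ωB97M-V/def2-TZVP, gives this step an electronic barrier of 34.8 kcal/mol.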